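`COC(=O)C[N+:5](=[CH2:9])[O-:7].N#CC[N:1]=[CH2:4]`

One group changes between the two reactions, and it stands on N1, the nitrogen of the imine. In `[CH2:4]=[N:1]CC#N` N1 carries a cyanomethyl group, and in `C=NCOC` it carries a methoxymethyl group. Everything else stays as it was: the partner in both reactions is the dipole `C=[N+]([O-])CC(=O)OC`, and the cyanomethyl reaction runs `COC(=O)C[N+:5](=[CH2:9])[O-:7].N#CC[N:1]=[CH2:4]>>COC(=O)C[N:5]1[CH2:9][N:1](CC#N)[CH2:4][O:7]1`.

Two bonds form in the drawing, C9-N1 and O7-C4. C9-N5 drops to a single bond, and N1-C4 drops to a single bond. A five-membered ring closes, with N5, C9, N1, C4 and O7 in it. N1 takes part in C9-N1, so the varied group stands directly on an atom that gains a bond. What does the swap do to the barrier? What happens to the two new bonds at the transition state? Where does the step end?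

How high is the barrier in each member? Unless something else is named, barriers are counted from the separated molecules and given in electronic energy, in the gas phase, at ωB97M-V/def2-TZVP//B3LYP-D3(BJ)/def2-SVP. On that footing, from the cyanomethyl member to the methoxymethyl member the barrier in electronic energy above the separated molecules at ωB97M-V/def2-TZVP//B3LYP-D3(BJ)/def2-SVP in the gas phase goes down by 1.3 kcal/mol, from 6.4 kcal/mol to 5.1 kcal/mol.

Where on the path do the two saddle points stand? Position on the path is read from the bonds, and by bond order is meant the Wiberg bond order in the IAO basis, at B3LYP-D3(BJ)/def2-SVP. The calculation finds that the transition state is central in both members.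

The bond to ask about next is C9-N1, which forms at the very atom that carries the varied group. How far has it come in each member, and how far has O7-C4, the other new bond? The two members are about the same in the mean share of their change in bond order that the two forming bonds have made, the share of its change in bond order that C9-N1 has made and the share of its change in bond order that O7-C4 has made, all at the transition state. Within one structure, at the transition state of the cyanomethyl member, C9-N1 and O7-C4 are about equally far along.

How evenly do the two bonds change? The synchronicity at the transition state of the cyanomethyl member, 0.97, is larger than that at the transition state of the methoxymethyl member, 0.90.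

Where does each step end, once the ring is closed? The reaction energy in electronic energy between the separate, relaxed molecules of the two sides at ωB97M-V/def2-TZVP//B3LYP-D3(BJ)/def2-SVP in the gas phase for the methoxymethyl member, -32.0 kcal/mol, is lower than that for the cyanomethyl member, -30.2 kcal/mol.

Does the barrier gap stay when the energies come from the method that made the geometries? The barrier in electronic energy above the separated molecules at B3LYP-D3(BJ)/def2-SVP in the gas phase for the cyanomethyl member, 1.1 kcal/mol, and that for the methoxymethyl member, 0.9 kcal/mol, are about the same.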